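The bonds that have to change stand in `C[C:8](=[NH:4])[O:1][CH2:7]/[CH:5]=[CH:2]/c1cccnc1>>C[C:8]([NH:4][C@@H:2](c1cccnc1)[CH:5]=[CH2:7])=[O:1]`: N4-C2 forms and O1-C7 breaks. N4 begins as the doubly bonded nitrogen on C8, and C2 begins as the alkene carbon that bears the pyridine ring. O1 links C8 to the allylic chain, which runs from C7 through C5 to C2.

What else does the drawing ask for? C8-O1 rises to a double bond and N4-C8 drops to a single bond. On the other side of the ring, C7-C5 rises to a double bond and C5-C2 drops to a single bond. In the product, C2 carries N4, the pyridine ring and C5.

The step drawn here, read from left to right, is a [3,3]-sigmatropic rearrangement of an allylic imidate to an amide (the Overman type).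

What shape do the reacting atoms take at the transition state? N4, C8, O1, C7, C5 and C2 form a ring of six atoms, and its shape is a chair.

Three questions remain open. From where is the climb to that saddle point counted? What number does each method assign to it? And what becomes of that number in a surrounding medium?

The starting point comes first. The drawing has one reactant molecule, so there are no separated partners to count from. For the numbers ahead, unless the sentence names something else, read every energy as electronic energy at ωB97M-V/def2-TZVP on geometries from B3LYP-D3(BJ)/def2-SVP in the gas phase and every barrier as measured from the reactant at its lowest located minimum. On this count, the step faces a barrier of 41.2 kcal/mol in electronic energy above the reactant at its lowest located minimum at ωB97M-V/def2-TZVP//B3LYP-D3(BJ)/def2-SVP in the gas phase.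

The path offers a second starting point, the minimum that it reaches at its reactant end. Counted from there, the same saddle point has a barrier of 41.3 kcal/mol in electronic energy above the minimum at the reactant end of the path at ωB97M-V/def2-TZVP//B3LYP-D3(BJ)/def2-SVP in the gas phase.

What becomes of the number when the geometries stay and the method changes? On the geometries optimised at B3LYP-D3(BJ)/def2-SVP, the saddle point's and those of the minima on both sides, the barrier in electronic energy above the reactant at its lowest located minimum in the gas phase comes to 37.2 kcal/mol at B3LYP-D3(BJ)/def2-SVP, 39.6 kcal/mol at B3LYP/6-31G(d), 35.6 kcal/mol at B3LYP-D3(BJ)/6-31G(d), 43.7 kcal/mol at ωB97X-D/def2-SVP and 41.2 kcal/mol at ωB97M-V/def2-TZVP.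

How far does each method stand from the one that made the geometries? Three of them can be set against it directly. Taking them in turn, with B3LYP-D3(BJ)/def2-SVP as the reference, B3LYP/6-31G(d)//B3LYP-D3(BJ)/def2-SVP gives a barrier, counted from the reactant at its lowest located minimum, that is 2.4 kcal/mol higher, in electronic energy in the gas phase. Next, with B3LYP-D3(BJ)/def2-SVP as the reference, B3LYP-D3(BJ)/6-31G(d)//B3LYP-D3(BJ)/def2-SVP gives a barrier, counted from the reactant at its lowest located minimum, that is 1.6 kcal/mol lower, in electronic energy in the gas phase. Last, with B3LYP-D3(BJ)/def2-SVP as the reference, ωB97X-D/def2-SVP//B3LYP-D3(BJ)/def2-SVP gives a barrier, counted from the reactant at its lowest located minimum, that is 6.5 kcal/mol higher, in electronic energy in the gas phase.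

What does a surrounding medium do to the count? Two solvents appear in the calculation, each in two continuum models. For the first of them, the barrier, counted from the reactant at its lowest located minimum, falls by 1.8 kcal/mol on the way from the gas phase into a conductor-like polarizable continuum model of acetonitrile, at B3LYP-D3(BJ)/def2-SVP, in electronic energy. With its second model, the barrier, counted from the reactant at its lowest located minimum, falls by 1.3 kcal/mol on the way from the gas phase into the SMD (solvation model based on density) continuum model of acetonitrile, at B3LYP-D3(BJ)/def2-SVP, in electronic energy. The other solvent comes next: the barrier, counted from the reactant at its lowest located minimum, moves by 1.0 kcal/mol on the way from the gas phase into a conductor-like polarizable continuum model of toluene, at B3LYP-D3(BJ)/def2-SVP, in electronic energy: the two values count as about the same. In its second model, the barrier, counted from the reactant at its lowest located minimum, moves by 0.5 kcal/mol on the way from the gas phase into the SMD (solvation model based on density) continuum model of toluene, at B3LYP-D3(BJ)/def2-SVP, in electronic energy: the two values count as about the same.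

Where does the step lead?

The step shows a reaction energy that comes to -11.6 kcal/mol in electronic energy between the minima at the two ends of the path at B3LYP-D3(BJ)/def2-SVP in the gas phase.

The step has a reaction energy that comes to -10.9 kcal/mol in electronic energy between the minima at the two ends of the path at ωB97M-V/def2-TZVP//B3LYP-D3(BJ)/def2-SVP in the gas phase.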